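`C[C:7](C)=[CH2:5].N#C[CH:2]=O>>C[CH:7](C)[CH2:5][C:2](=O)C#N`

Which carbon of the alkene's double bond, the one with two methyl groups or the methylene end, is most positive at the transition state of the three places?

An aldehyde with a cyano group on its carbonyl carbon meets an alkene with two methyl groups on one end of its double bond. C5-C2 forms, C7-H2 forms and C2-H2 breaks; the product is a saturated acyl cyanide. To name the two molecules, partner A is `N#C[CH:2]=O`, which bears C2 and H2, and partner B is `[CH2:5]=[C:7](C)C`, which bears C5 and C7. For the start of the computed path, at the reactant end of the path the two partners lie side by side in one complex.

Reactant end of the path, transition state, product end: in that order, the named atoms' IAO charges, at B3LYP-D3(BJ)/def2-SVP, in e: H2 0.13, 0.09, 0.12; C2 0.24, 0.21, 0.36; C5 -0.33, -0.30, -0.28; C7 0.06, 0.20, -0.07. C7 is the alkene carbon that holds the two methyl groups, and C7 is more positive at the transition state than at either end of the path: by 0.14 e than at the reactant end, by 0.27 e than at the product end. For the alkene with its methyl groups as one molecule, partner B as a whole bears a net charge of +0.37 e at the transition state: it has given up that much negative charge to the other partner.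

Once more in the order reactant end of the path, transition state, product end, the bonds that change have these Wiberg orders (IAO basis, at B3LYP-D3(BJ)/def2-SVP): C7-H2 0.00, 0.18, 0.93; C5-C2 0.02, 0.73, 0.99; C2-H2 0.89, 0.65, 0.00; C7-C5 1.86, 1.12, 0.98. C5 is the methylene end of the alkene, C2 the carbonyl carbon and H2 the aldehyde hydrogen on it: of the bonds that form or break, C5-C2, which forms, has come furthest at the transition state, 73% of its change in bond order, and C7-H2, which forms, least, 19%. A synchronicity of 1 would mean that the bonds that form or break (C7-H2, C5-C2 and C2-H2) have all gone through the same share of their change in bond order at the transition state; it is 0.58, and the bonds that only change their order are not counted in it.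

Reactant end of the path, transition state, product end: in that order, the sum of the Wiberg orders of the changing bonds that end at one atom: C7 (C7-H2 and C7-C5): 1.86, 1.30, 1.91, the transition state's the lowest of the three. Lowest at the transition state, by 0.10 or more against both ends, in 84, neither lowest nor highest by that much in 15, highest in 1: that is how the sum of the orders of an atom's changing bonds stands in every 100 labelled carbon and hydrogen atoms, in the steps computed for this set as this one was, that have two or more such bonds and are more positive at the transition state than at either end of the path; C7 is among the 84 with the lowest sum at the transition state.

The reacting atoms C2, H2, C7 and C5 form a ring of four atoms at the transition state. For the addition of the aldehyde's C2-H2 bond across the alkene the calculation gives a barrier of 40.3 kcal/mol in electronic energy above the separated molecules at ωB97M-V/def2-TZVP//B3LYP-D3(BJ)/def2-SVP in the gas phase.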